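`O=c1o[c:3](C(F)(F)F)[cH:7][cH:9][cH:1]1.C[C:4]#[CH:8]>>C[C:4]1=[CH:8][C@:3]2(C(F)(F)F)OC(=O)[C@H:1]1[CH:9]=[CH:7]2`

`O=c1o[c:3](C(F)(F)F)[cH:7][cH:9][cH:1]1.FC(F)(F)[C:4]#[CH:8]>>O=C1O[C@:3]2(C(F)(F)F)[CH:7]=[CH:9][C@H:1]1[C:4](C(F)(F)F)=[CH:8]2`

Taken from left to right as drawn, each of the two reactions is a Diels-Alder reaction of a 2-pyrone with an alkyne.

Both reactions start from the same ring on the left-hand side: a pyrone whose ring oxygen is bonded to the carbonyl carbon and to C3, with a trifluoromethyl group on C3. From C3 the ring carbons run on through C7 and C9 to C1, which is bonded to the carbonyl carbon. The second molecule on the left-hand side is in each case an alkyne, with C4 triple-bonded to C8 and a hydrogen on C8. The right-hand side of each reaction is one bicyclic molecule, in which the ring oxygen and the carbonyl carbon form a bridge between C3 and C1.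

Two bonds form in both members, C1-C4 and C3-C8. As drawn, no two atoms bonded on the left-hand side are left unbonded on the right-hand side. C1-C9 and C7-C3 each drop to a single bond, and C9-C7 rises to a double bond. C4-C8, a triple bond on the left-hand side, is a double bond on the right-hand side.

The one group that is changed stands on C4: a methyl group in the methyl member, a trifluoromethyl group in the trifluoromethyl member. On both sides it sits directly on C4, an atom whose bonds change: on an alkyne carbon on the left-hand side, and on an alkene carbon bonded to C1 and C8 on the right-hand side.

Structures are not part of the comparison: reactants and products are those optimised at B3LYP-D3(BJ)/def2-SVP for both levels; lower means further towards the negative; at 1.0 kcal/mol or less apart, two reaction energies are too close to call; either member's reaction energy is a difference between the separate, relaxed molecules of the two sides: right-hand side less left-hand side; the reaction energies compared are electronic ones, for the gas phase.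

Taken at B3LYP-D3(BJ)/def2-SVP, the reaction energy is -38.6 kcal/mol in the methyl member's case and -45.1 kcal/mol in the trifluoromethyl member's, so that the trifluoromethyl member lies 6.5 kcal/mol lower.

The reaction energies at B3LYP-D3(BJ)/def2-TZVP are -31.8 kcal/mol (the methyl member) and -37.2 kcal/mol (the trifluoromethyl member), so that the trifluoromethyl member lies 5.4 kcal/mol lower.

The difference, the trifluoromethyl member's reaction energy less the methyl member's, is itself a reaction energy: that of a formal exchange, the trifluoromethyl member's reaction run forwards and the methyl member's run backwards.

From B3LYP-D3(BJ)/def2-SVP to B3LYP-D3(BJ)/def2-TZVP, +6.8 kcal/mol is the shift of the methyl member's reaction energy and +7.9 kcal/mol that of the trifluoromethyl member's: the difference goes from -6.5 kcal/mol to -5.4 kcal/mol, a change of 1.1 kcal/mol.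

For this class the count runs over 550 pairs, which draw on 320 reactions: this change of level shifts a reaction energy by 7.0 kcal/mol and the difference within a pair by 0.6 kcal/mol, median sizes; in eight pairs out of ten the difference changes by at most 1.0 kcal/mol; of 430 pairs with a lower member at B3LYP-D3(BJ)/def2-SVP, that member is still the lower at B3LYP-D3(BJ)/def2-TZVP in 391, the other one in none, and the call is too close in 39; the pairs counted for the class include this pair.

In the case of one more pair from this class, the difference at B3LYP-D3(BJ)/def2-SVP serves as the estimate at B3LYP-D3(BJ)/def2-TZVP, to within 1.0 kcal/mol eight times out of ten; in 391 of the 430 ranked pairs the lower member stays the same; one reaction energy alone shifts by 7.0 kcal/mol in the median, at least double the 0.6 kcal/mol of a difference; agreement between the two settings is counted; the accuracy of either level is a separate matter.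

Held against that rule, this pair's difference changes by 1.1 kcal/mol, outside the rule's 1.0 kcal/mol; at B3LYP-D3(BJ)/def2-SVP as at B3LYP-D3(BJ)/def2-TZVP, the lower reaction energy belongs to the trifluoromethyl member.

How often such an estimate holds was counted on some computed cases of the class; for further cases it may hold less often.

The reaction energies are better taken from ωB97M-V/def2-TZVP, which on the same geometries gives -41.4 kcal/mol for the methyl member and -47.4 kcal/mol for the trifluoromethyl member.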